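Let me read the drawing first: `FC(F)(F)C(F)(F)[c:2]1cc[c:3]([O:11][CH2:6][CH:13]=[CH2:9])[cH:5][cH:8]1`. The ring carries two groups. C3 holds O11, and O11 holds the allyl chain C6, C13, C9. C2 sits across the ring from C3 and holds the perfluoroethyl group. C5 stands next to C3 and bears a hydrogen. C8 lies between C5 and C2. The far end of the chain, C9, is a methylene end.

What has to happen? I write the change out: `FC(F)(F)C(F)(F)[c:2]1cc[c:3]([O:11][CH2:6][CH:13]=[CH2:9])[cH:5][cH:8]1>>FC(F)(F)C(F)(F)[C:2]1=[CH:8][C@@H:5]([CH2:9][CH:13]=[CH2:6])[C:3](=[O:11])C=C1`. One bond forms and one breaks. C5-C9 forms. O11-C6 breaks. C3-O11 rises to a double bond. C6-C13 rises to a double bond. C13-C9 drops to a single bond. C5-C3 drops to a single bond, and so does C5-C8. C8-C2 rises to a double bond. The product is `[CH2:6]=[CH:13][CH2:9][C@@H:5]1[CH:8]=[C:2](C(F)(F)C(F)(F)F)[CH:1]=[CH:10][C:3]1=[O:11]`: a ketone at C3, with the allyl chain now on C5. Six atoms carry the change: O11, C3, C5, C9, C13 and C6. They form one ring.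

Now the fork. Both paths begin at this one ether and reach this one product. The same bonds form and break on each. I tell the two paths apart by name: boat and chair. In the boat, the six atoms lie roughly as in the boat form of cyclohexane. In the chair, they lie roughly as in the chair form.

The forecaster reasoned that the boat would bring C13 into an eclipsed position above the ring. It reasoned that the rigid ring would shrink the distinction between the two shapes. The forecaster thought that the group on C2 should act on both transition states alike. The forecaster expected that the chair path would have the lower barrier by a margin that the flat ring should reduce.

What follows is electronic energy at ωB97M-V/def2-TZVP on geometries from B3LYP-D3(BJ)/def2-SVP in the gas phase wherever nothing else is named, with each barrier counted from the reactant at its lowest located minimum. As to the order of the two paths, the blind forecast that the chair path would have the lower barrier holds: the barrier in electronic energy above the reactant at its lowest located minimum at ωB97M-V/def2-TZVP//B3LYP-D3(BJ)/def2-SVP in the gas phase on the chair path, 40.9 kcal/mol, is lower than that on the boat path, 45.3 kcal/mol. The blind forecast of 3.0 kcal/mol for the gap by which the chair path would lie below the other, both barriers taken in electronic energy above the reactant at its lowest located minimum at ωB97M-V/def2-TZVP//B3LYP-D3(BJ)/def2-SVP in the gas phase, came out 1.4 kcal/mol too small, which counts as a hit. The barrier in electronic energy above the reactant at its lowest located minimum at ωB97M-V/def2-TZVP//B3LYP-D3(BJ)/def2-SVP in the gas phase of the boat path lies 4.4 kcal/mol above that of the chair path. I commit to this: the chair path is favoured over the boat path, of the paths computed. Both paths end in one product. The reaction energy in electronic energy between the separate, relaxed molecules of the two sides at ωB97M-V/def2-TZVP//B3LYP-D3(BJ)/def2-SVP in the gas phase on the chair path, 10.8 kcal/mol, and that on the boat path, 10.8 kcal/mol, are about the same. A second reading of the same pair: the barrier in electronic energy above the reactant at its lowest located minimum at B3LYP-D3(BJ)/def2-SVP in the gas phase on the boat path, 38.0 kcal/mol, is higher than that on the chair path, 35.0 kcal/mol.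

Now I go to the saddle points, boat first. There I find lengths of 2.27 Å for C5-C9 and 2.23 Å for O11-C6 at the boat transition state. The other saddle point has lengths of 2.21 Å for C5-C9 and 2.15 Å for O11-C6 at the chair transition state. For the forming bond alone, C5-C9 at the chair transition state, 2.21 Å, is shorter than that bond at the boat transition state, 2.27 Å.

I need a scale next. The bond orders are of Wiberg's kind, in the IAO basis, at B3LYP-D3(BJ)/def2-SVP. Where do the saddle points stand on the path? The transition state is central in both paths. Which of the two bonds has moved on in each? At the boat transition state, O11-C6 is further along than C5-C9. At the chair transition state, C5-C9 is less advanced than O11-C6. Then the two paths side by side. The two paths are about the same in the share of its change in bond order that C5-C9 has made and the share of its change in bond order that O11-C6 has made, all at the transition state.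

And the O11-C6 distance at the transition state, does it go along with the barrier?

In this pair the lower barrier in electronic energy above the reactant at its lowest located minimum at ωB97M-V/def2-TZVP//B3LYP-D3(BJ)/def2-SVP in the gas phase goes with the shorter O11-C6 distance at the transition state.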